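`[CH:5]#[N+:8][O-:3].C[C:9](C)=[CH2:4]>>C[C:9]1(C)[CH:5]=[N:8][O:3][CH2:4]1`

`Clc1cccc([C:5]#[N+:8][O-:3])c1.C[C:9](C)=[CH2:4]>>C[C:9]1(C)[C:5](c2cccc(Cl)c2)=[N:8][O:3][CH2:4]1`

One class holds both reactions shown: taken from left to right as drawn, either one is a 1,3-dipolar cycloaddition of a nitrile oxide to an alkene.

The hydrogen member and the 3-chlorophenyl member start from the same alkene, with two methyl groups on C9 and a methylene end at C4. On each left-hand side, that alkene stands beside a separate nitrile oxide, whose atoms run C5, N8, O3. On each right-hand side there is a single molecule, with a five-membered ring made of C5, N8, O3, C4 and C9. Two bonds stand there that the left-hand side lacks: C5-C9 and O3-C4. C9-C4 drops to a single bond. C5-N8, a triple bond on the left-hand side, is a double bond on the right-hand side. The formal plus charge on N8 and the formal minus charge on O3 are gone, and no pair of atoms loses its bond altogether. The one group that is changed sits on C5, an atom whose bonds change, and it stays there on both sides of each reaction: a hydrogen atom in the hydrogen member, a 3-chlorophenyl group in the 3-chlorophenyl member. The chlorine stands further off, on the phenyl ring.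

Either member's reaction energy is a difference between the separate, relaxed molecules of the two sides: right-hand side less left-hand side; lower means further towards the negative; at 1.0 kcal/mol or less apart, two reaction energies are too close to call; reactants and products keep the structures optimised at B3LYP-D3(BJ)/def2-SVP, at whichever level their energy is computed; only the level changes; the reaction energies stay electronic and in the gas phase.

At B3LYP/def2-SVP, -34.6 kcal/mol is computed as the reaction energy of the hydrogen member, -31.0 kcal/mol as that of the 3-chlorophenyl member: the hydrogen member is lower in reaction energy by 3.6 kcal/mol.

The hydrogen member's reaction energy at B3LYP-D3(BJ)/def2-SVP amounts to -39.8 kcal/mol, the 3-chlorophenyl member's to -39.8 kcal/mol: to the tenth the two values agree, too close to call.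

On paper, the 3-chlorophenyl member's reaction forwards and the hydrogen member's backwards add up to an exchange, whose energy is the 3-chlorophenyl member's reaction energy less the hydrogen member's.

Putting B3LYP-D3(BJ)/def2-SVP in place of B3LYP/def2-SVP shifts the hydrogen member's reaction energy by -5.2 kcal/mol and the 3-chlorophenyl member's by -8.8 kcal/mol; that takes the difference from +3.6 kcal/mol to 0.0 kcal/mol: a change of 3.6 kcal/mol.

From 961 reactions of this class 865 pairs were formed and counted: the median shift of a reaction energy is 7.4 kcal/mol in size, the median change of a difference 0.6 kcal/mol; eight in ten differences change by 1.3 kcal/mol or less; of 597 pairs with a lower member at B3LYP/def2-SVP, that member is still the lower at B3LYP-D3(BJ)/def2-SVP in 528, the other one in 8, and the call is too close in 61; this pair is part of that count.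

If a further pair from the class is to be judged, estimate the difference at B3LYP-D3(BJ)/def2-SVP by the one at B3LYP/def2-SVP; eight times out of ten the two lie within 1.3 kcal/mol; of the 597 ranked pairs the ranking survives in 528; one reaction energy alone shifts by 7.4 kcal/mol in the median, at least double the 0.6 kcal/mol of a difference; the 1.3 kcal/mol reflects how the differences scatter, not how accurate either level is.

Held against that rule, this pair's difference changes by 3.6 kcal/mol, outside the rule's 1.3 kcal/mol; at B3LYP/def2-SVP the lower reaction energy belongs to the hydrogen member; at B3LYP-D3(BJ)/def2-SVP the call is too close.

How often such an estimate holds was counted on some computed cases of the class; for further cases it may hold less often.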